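`C/[N:3]=[N+:4](\C)[N-:5]c1cc(F)cc(F)c1.Br[C:7]#[CH:8]`

The bonds to be made are N3-C7 and N5-C8, and the reaction as drawn is `C/[N:3]=[N+:4](\C)[N-:5]c1cc(F)cc(F)c1.Br[C:7]#[CH:8]>>C[N:3]1[N:4](C)[N:5](c2cc(F)cc(F)c2)[CH:8]=[C:7]1Br`. N3-N4 drops to a single bond, and the triple bond C7-C8 ends as a double bond in the five-membered ring of the product. The other molecule carries a bromine on C7 and a hydrogen on C8. N3 and N4 each carry a methyl group, and N5 carries the group that varies. Here that group is 3,5-difluorophenyl. The second reaction puts trifluoroacetyl in its place and leaves everything else alone, starting from `C/[N:3]=[N+:4](\C)[N-:5]C(=O)C(F)(F)F`. The change stands directly on N5, an atom that gains a bond.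

What has to be known? Three things: does the barrier move at all, does the new bond at N5 look different at the transition state, and does N3-C7, at the other end of the ring, respond too?

A barrier means something once its terms are fixed: unless something else is named, an energy here is an electronic energy at ωB97M-V/def2-TZVP on geometries from B3LYP-D3(BJ)/def2-SVP in the gas phase, and a barrier is counted from the separated molecules. Compared across the pair, going from the trifluoroacetyl member to the 3,5-difluorophenyl member raises the barrier in electronic energy above the separated molecules at ωB97M-V/def2-TZVP//B3LYP-D3(BJ)/def2-SVP in the gas phase by 2.9 kcal/mol, from 11.9 kcal/mol to 14.8 kcal/mol.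

That is one number, and the structures behind it have to be examined bond by bond. The group stands on N5, and N5-C8 is the bond to look at now. How long is it at each saddle point? N5-C8 at the transition state of the 3,5-difluorophenyl member, 2.22 Å, is longer than that bond at the transition state of the trifluoroacetyl member, 2.17 Å. Does the other new bond respond as well? N3-C7 at the transition state of the trifluoroacetyl member, 2.19 Å, is longer than that bond at the transition state of the 3,5-difluorophenyl member, 2.12 Å. How do the two distances stand within each member? N3-C7 at the transition state of the trifluoroacetyl member, 2.19 Å, and N5-C8, 2.17 Å, are about the same. In the other member, N3-C7 at the transition state of the 3,5-difluorophenyl member, 2.12 Å, is shorter than N5-C8, 2.22 Å.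

Length is one gauge of how far a bond has come, and the change in bond order is another: bond orders are Wiberg bond orders in the IAO basis, at B3LYP-D3(BJ)/def2-SVP. How evenly do the two new bonds come on in each member? At the transition state of the trifluoroacetyl member, N5-C8 and N3-C7 are about equally far along, and at the transition state of the 3,5-difluorophenyl member, N3-C7 and N5-C8 are about equally far along. Set side by side, the two members are about the same in the share of its change in bond order that N3-C7 has made and the share of its change in bond order that N5-C8 has made, all at the transition state. Where on the path does the saddle point sit? The transition state is early in both members.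

And where does the step end? The reaction energy in electronic energy between the separate, relaxed molecules of the two sides at ωB97M-V/def2-TZVP//B3LYP-D3(BJ)/def2-SVP in the gas phase for the 3,5-difluorophenyl member, -62.3 kcal/mol, is higher than that for the trifluoroacetyl member, -66.3 kcal/mol.

A sceptic also asks how much hangs on the method. For the two barriers, the barrier in electronic energy above the separated molecules at B3LYP-D3(BJ)/def2-SVP in the gas phase for the trifluoroacetyl member, 5.9 kcal/mol, is lower than that for the 3,5-difluorophenyl member, 11.1 kcal/mol.

Does the barrier go along with the N3-C7 distance in this pair?

In this pair the lower barrier in electronic energy above the separated molecules at ωB97M-V/def2-TZVP//B3LYP-D3(BJ)/def2-SVP in the gas phase goes with the longer N3-C7 distance at the transition state.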